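`C1COC([c:4]2[n:11][n:7][cH:6][n:8][n:3]2)O1.CO[C:10]#[CH:2]`

What does exchanging the cyclopentyl group on C4 for a 1,3-dioxolan-2-yl group do to the barrier of this cycloaddition to a tetrazine ring, and what do the two transition states look like?

The 1,3-dioxolan-2-yl member is drawn as `C1COC([c:4]2[n:11][n:7][cH:6][n:8][n:3]2)O1.CO[C:10]#[CH:2]>>CO[C:10]1=[CH:2][C@@:4]2(C3OCCO3)[N:11]=[N:7][C@@H:6]1[N:8]=[N:3]2`. The cyclopentyl member starts from `[cH:6]1[n:7][n:11][c:4](C2CCCC2)[n:3][n:8]1` and the same alkyne, `[CH:2]#[C:10]OC`. The group that varies stands directly on C4, a ring carbon that gains a bond: C4-C2 forms there. The other new bond, C6-C10, forms at the opposite ring carbon C6, which carries a hydrogen. The methoxy group sits on C10 and a hydrogen on C2. In the drawn product N8-N3 and N7-N11 are double bonds, and C2-C10 has dropped from a triple to a double bond. Each varied group is a five-membered ring joined through one ring carbon bearing one hydrogen; that carbon has two oxygen neighbours in the 1,3-dioxolan-2-yl group and two carbon neighbours in the cyclopentyl group.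

From the structures the forecaster reasoned that the barrier would depend mainly on how low the empty orbital of the tetrazine ring would lie. The forecaster thought that the two oxygens would pull electron density through the attached carbon and drop that orbital. It expected no such effect from the cyclopentyl group. The forecaster judged the two groups alike in size at C4 and expected no penalty to offset the gain. It expected the 1,3-dioxolan-2-yl member to have the lower barrier and guessed a gap between the two.

What follows is electronic energy at ωB97M-V/def2-TZVP on geometries from B3LYP-D3(BJ)/def2-SVP in the gas phase, with each barrier counted from the separated molecules, wherever nothing else is named. On the direction of the change, the blind forecast that the 1,3-dioxolan-2-yl member would have the lower barrier holds: the barrier in electronic energy above the separated molecules at ωB97M-V/def2-TZVP//B3LYP-D3(BJ)/def2-SVP in the gas phase for the 1,3-dioxolan-2-yl member, 14.4 kcal/mol, is lower than that for the cyclopentyl member, 16.1 kcal/mol. The barrier in electronic energy above the separated molecules at ωB97M-V/def2-TZVP//B3LYP-D3(BJ)/def2-SVP in the gas phase of the 1,3-dioxolan-2-yl member lies 1.7 kcal/mol below that of the cyclopentyl member. For the size of this gap, the blind forecast of 1.5 kcal/mol for the gap by which the 1,3-dioxolan-2-yl member would lie below the other, both barriers taken in electronic energy above the separated molecules at ωB97M-V/def2-TZVP//B3LYP-D3(BJ)/def2-SVP in the gas phase, came out 0.2 kcal/mol too small, which counts as a hit.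

Now the two transition states. Bond orders are Wiberg bond orders in the IAO basis, at B3LYP-D3(BJ)/def2-SVP. The bond to ask about at the changed carbon is C4-C2, and the other forming bond is C6-C10. C4-C2 and C6-C10 are about equally far along at the transition state of the 1,3-dioxolan-2-yl member, and at the transition state of the cyclopentyl member, C6-C10 and C4-C2 are about equally far along. Along the path, the transition state is early in both members. Side by side, the two members are about the same in the mean share of their change in bond order that the two forming bonds have made, the share of its change in bond order that C6-C10 has made, the share of its change in bond order that C4-C2 has made and the synchronicity, all at the transition state.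

Where the step ends, the reaction energy in electronic energy between the separate, relaxed molecules of the two sides at ωB97M-V/def2-TZVP//B3LYP-D3(BJ)/def2-SVP in the gas phase for the 1,3-dioxolan-2-yl member, -51.0 kcal/mol, is lower than that for the cyclopentyl member, -49.5 kcal/mol. For the barrier once more, the barrier in electronic energy above the separated molecules at B3LYP-D3(BJ)/def2-SVP in the gas phase for the 1,3-dioxolan-2-yl member, 9.7 kcal/mol, is lower than that for the cyclopentyl member, 12.4 kcal/mol.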